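Student: What does swapping the phenyl group for a trifluoromethyl group do to this ring-forming reaction?

Tutor: Let us begin with what stays the same in both reactions. The six-membered ring with its oxygen and its carbonyl group stays, the partner `C#C` stays, and the two bonds that form stay. Here is the phenyl reaction as drawn, with labels on the reacting atoms: `O=c1o[c:2](-c2ccccc2)[cH:4][cH:5][cH:9]1.[CH:1]#[CH:3]>>O=C1O[C@@:2]2(c3ccccc3)[CH:4]=[CH:5][C@@H:9]1[CH:1]=[CH:3]2`. Reading it, C9-C1 forms at the ring carbon beside the carbonyl group, and C2-C3 forms at the ring carbon bonded to the ring oxygen. C5-C4 rises to a double bond in the product, while C4-C2 and C9-C5 drop to single bonds and C1-C3 drops from a triple to a double bond.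

The one change sits on C2: the other reactant is `O=c1[cH:9][cH:5][cH:4][c:2](C(F)(F)F)o1`, with a trifluoromethyl group in place of the phenyl group. C2 is itself an atom that gains a bond, and C9 carries a hydrogen in both reactions. Let us call the two reactions the phenyl member and the trifluoromethyl member.

That leaves three questions. What happens to the barrier? What happens to the bond at C2, and to the one at C9? How evenly do the two bonds form?

Take the barrier. The setting, unless another is named: electronic energy, ωB97M-V/def2-TZVP//B3LYP-D3(BJ)/def2-SVP, the gas phase, with a barrier measured from the separated molecules. In the calculation, from the trifluoromethyl member to the phenyl member the barrier in electronic energy above the separated molecules at ωB97M-V/def2-TZVP//B3LYP-D3(BJ)/def2-SVP in the gas phase goes up by 1.1 kcal/mol, from 21.7 kcal/mol to 22.8 kcal/mol.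

Now look at the two transition states. The group stands on C2. The bond to ask about next is C2-C3. The optimised structures have a C2-C3 distance of 2.23 Å at the transition state of the phenyl member and a C2-C3 distance of 2.20 Å at the transition state of the trifluoromethyl member. Then comes C9-C1, at the atom that carries the hydrogen. C9-C1 at the transition state of the trifluoromethyl member, 2.27 Å, is longer than that bond at the transition state of the phenyl member, 2.17 Å.

How far has each bond come within its own member? By bond order is meant the Wiberg bond order in the IAO basis, at B3LYP-D3(BJ)/def2-SVP. On that measure, C9-C1 and C2-C3 are about equally far along at the transition state of the phenyl member, and C2-C3 and C9-C1 are about equally far along at the transition state of the trifluoromethyl member. Along the path, the transition state is early in both members. Comparing the two members overall, the two members are about the same in the mean share of their change in bond order that the two forming bonds have made and the synchronicity, all at the transition state.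

Where does each reaction end? The products are `O=C1O[C@]2(c3ccccc3)C=C[C@H]1C=C2` and `O=C1O[C@]2(C(F)(F)F)C=C[C@H]1C=C2`. The reaction energy in electronic energy between the separate, relaxed molecules of the two sides at ωB97M-V/def2-TZVP//B3LYP-D3(BJ)/def2-SVP in the gas phase for the phenyl member, -36.6 kcal/mol, is higher than that for the trifluoromethyl member, -42.3 kcal/mol.

Turning to the level used for the geometries, the barrier in electronic energy above the separated molecules at B3LYP-D3(BJ)/def2-SVP in the gas phase for the phenyl member, 19.8 kcal/mol, is higher than that for the trifluoromethyl member, 17.8 kcal/mol.

And the C9-C1 distance at the transition state: does it go along with the barrier?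

In this pair the lower barrier in electronic energy above the separated molecules at ωB97M-V/def2-TZVP//B3LYP-D3(BJ)/def2-SVP in the gas phase goes with the longer C9-C1 distance at the transition state.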